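`C1CC1[N+:2](=[CH2:4])[O-:6].C/[N:9]=[CH:1]/CCC#N`

The ring of five atoms in which the bonds change runs N2, C4, N9, C1, O6, and we write the reaction as drawn beside it on the board: `C1CC1[N+:2](=[CH2:4])[O-:6].C/[N:9]=[CH:1]/CCC#N>>C[N:9]1[CH2:4][N:2](C2CC2)[O:6][C@H:1]1CCC#N`. As drawn, from left to right, this step is a 1,3-dipolar cycloaddition of a nitrone to an imine.

Let us read the left-hand partner, `[CH2:4]=[N+:2]([O-:6])C1CC1`. N2 carries a ring of three carbons, a double bond to C4 and a single bond to O6; the formal positive charge is on N2 and the formal negative charge is on O6. Now the right-hand partner, `C/[N:9]=[CH:1]/CCC#N`. N9 carries a methyl group and a double bond to C1, and C1 carries a chain of two methylene groups ending in a cyano group.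

We look across at the product, `C[N:9]1[CH2:4][N:2](C2CC2)[O:6][C@H:1]1CCC#N`. C4 is joined to N9 and O6 is joined to C1, so a ring closes through N2. Two bonds form, C4-N9 and O6-C1. C4-N2 drops to a single bond, and N9-C1 drops to a single bond. The two formal charges of the left-hand partner are gone in the product, and C1 is now a stereocentre that carries the chain with the cyano group. The transition state is endo: the methyl group on N9 points to the side of N2.

We need two conventions on the board before we put anything on the path. Energies are given in electronic energy at B3LYP-D3(BJ)/def2-SVP in the gas phase and a barrier is counted from the complex of the two partners, unless something else is named. The bond orders are of Wiberg's kind, in the IAO basis.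

The pairs of atoms to keep our eyes on are C4 with N9 and O6 with C1. At 23% of the stretch of the path in which the bonds change, the electronic energy at B3LYP-D3(BJ)/def2-SVP in the gas phase is 8.7 kcal/mol above the complex of the two partners, with C4-N9 at 2.26 Å (bond order 0.17), O6-C1 at 2.38 Å (0.13).

Where does the transition state lie? The transition state is reached at 45% of the stretch of the path in which the bonds change. How high does it stand? The calculation gives a barrier of 13.7 kcal/mol at B3LYP-D3(BJ)/def2-SVP in the gas phase, in electronic energy, above the complex of the two partners. Beside it we set a barrier of 15.7 kcal/mol at ωB97M-V/def2-TZVP//B3LYP-D3(BJ)/def2-SVP in the gas phase, in electronic energy, above the complex of the two partners. How far have the two forming bonds come there? Early or late is judged here by the bond orders: on average the two forming bonds have come 39% of their way at the transition state (early under 40%, late over 60%), which makes it early; the place on the way, in per cent of the stretch, is a second measure. The path runs in one stage.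

Now back to C4 and N9, and to O6 and C1. At 51% of the stretch of the path in which the bonds change, the electronic energy at B3LYP-D3(BJ)/def2-SVP in the gas phase is 13.0 kcal/mol above the complex of the two partners, with C4-N9 at 1.82 Å (bond order 0.58), O6-C1 at 2.19 Å (0.33). The path goes on beyond the point at 51% of that stretch: the energy there is still 24.4 kcal/mol above the minimum at the product end of the path. The step as a whole comes out with a -11.4 kcal/mol reaction energy at B3LYP-D3(BJ)/def2-SVP in the gas phase, in electronic energy, between the minima at the two ends of the path.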